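Start with what you can read off the drawings. The chloro member begins from `C=C(C)Cl`, the fluoro member from `C=C(C)F`, and both meet the same reagent, `N#Cc1cccc(C(=O)OO)c1`. Here is the chloro reaction with its labels: `C[C:3](Cl)=[CH2:6].N#Cc1cccc([C:9](=[O:10])[O:2][OH:4])c1>>C[C@:3]1(Cl)[CH2:6][O:4]1.N#Cc1cccc([C:9]([OH:10])=[O:2])c1`. What sits where? C3 carries a methyl group and the halogen, while C6 is a bare methylene end. O4 is the outer oxygen of the peroxy group and holds H4. The cyano group stands on the benzene ring of the reagent, away from the peroxy group. Only the group on C3 differs, chlorine in one member and fluorine in the other. C3-O4 forms in this step, so the change sits directly on an atom that gains a bond. C6-O4 forms as well, O4-O2 and O4-H4 break, and H4-O10 forms at the carbonyl oxygen.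

So what do you want to ask? What does swapping the halogen do to the barrier, and what does each transition state look like, bond by bond?

One convention for the energies: unless something else is named, an energy here is an electronic energy at ωB97M-V/def2-TZVP on geometries from B3LYP-D3(BJ)/def2-SVP in the gas phase, and a barrier is counted from the separated molecules. Now the swap itself: from the chloro member to the fluoro member the barrier in electronic energy above the separated molecules at ωB97M-V/def2-TZVP//B3LYP-D3(BJ)/def2-SVP in the gas phase goes down by 1.7 kcal/mol, from 23.2 kcal/mol to 21.5 kcal/mol.

Next come the transition states, and one more convention: the charges are IAO charges and the bond orders are of Wiberg's kind, in the IAO basis, at B3LYP-D3(BJ)/def2-SVP. Where on the path do they stand? The transition state is early in both members.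

Begin with the bond to the carbon that holds the halogen. How has C3-O4 come along in the chloro member? At the transition state of the chloro member, C3-O4 is less advanced than C6-O4, and at the transition state of the chloro member, O4-O2 is further along than C3-O4. Now turn to the fluoro member. At the transition state of the fluoro member, O4-O2 is further along than C3-O4.

What about the hydrogen? Take O4-H4 in each member: at the transition state of the chloro member, C6-O4 is further along than O4-H4, and at the transition state of the fluoro member, C6-O4 is further along than O4-H4. Then look at H4-O10, the bond the hydrogen is making: at the transition state of the chloro member, H4-O10 is less advanced than C6-O4, and at the transition state of the fluoro member, C6-O4 is further along than H4-O10.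

Set the two members next to each other, and you find this: the two members are about the same in the share of its change in bond order that C6-O4 has made, the share of its change in bond order that C3-O4 has made, the share of its change in bond order that H4-O10 has made, the share of its change in bond order that O4-H4 has made, the share of its change in bond order that O4-O2 has made, the charge on O4, the charge on H4, the charge on O2 and the charge on O10, all at the transition state.

Where does the step end? The reaction energy in electronic energy between the separate, relaxed molecules of the two sides at ωB97M-V/def2-TZVP//B3LYP-D3(BJ)/def2-SVP in the gas phase for the fluoro member, -54.7 kcal/mol, is lower than that for the chloro member, -51.7 kcal/mol.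

Now look at the two alkene carbons. Take the carbon with the halogen: the charge on C3 at the transition state of the chloro member, 0.09 e, is more negative than that at the transition state of the fluoro member, 0.41 e. Then take the methylene end: the charge on C6 at the transition state of the chloro member, -0.20 e, is more positive than that at the transition state of the fluoro member, -0.26 e.

Does the charge on C6 go along with the barrier here?

In this pair the lower barrier in electronic energy above the separated molecules at ωB97M-V/def2-TZVP//B3LYP-D3(BJ)/def2-SVP in the gas phase goes with the more negative charge on C6 at the transition state.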